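Start with what the drawings settle and nothing more. Furan, `[cH:2]1[cH:3][cH:9]o[cH:6]1`, meets an alkene in both members: `C/[CH:1]=[CH:4]/C=O` in the formyl member and `C/[CH:1]=[CH:4]/[N+](=O)[O-]` in the nitro member. The furan carbons C9 and C6 stand next to the ring oxygen. The alkene carbons are C1 and C4. C1 bears a methyl group in both members, and C4 bears the group that varies. The new bonds are C9-C1 and C6-C4, so the change sits directly on an atom that gains a bond. At the transition state the reacting atoms form a ring of six atoms, endo in both members.

What could be said before any calculation? The forecaster reasoned that the barrier would hang on how strongly the group on C4 would pull electron density out of the alkene. It reasoned that a formyl group would activate the alkene moderately, through its single carbonyl. It judged that a nitro group would be a far stronger acceptor and would lower the alkene's empty orbital considerably further. The forecaster concluded that the nitro member would have the lower barrier by a clear margin. It guessed a size for that margin as well.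

Energies are given in electronic energy at ωB97M-V/def2-TZVP//B3LYP-D3(BJ)/def2-SVP in the gas phase, unless something else is named, and a barrier is counted from the separated molecules. On the direction, the blind forecast that the nitro member would have the lower barrier holds: the barrier in electronic energy above the separated molecules at ωB97M-V/def2-TZVP//B3LYP-D3(BJ)/def2-SVP in the gas phase for the formyl member, 20.9 kcal/mol, is higher than that for the nitro member, 18.2 kcal/mol. For the distance between the two, the barrier in electronic energy above the separated molecules at ωB97M-V/def2-TZVP//B3LYP-D3(BJ)/def2-SVP in the gas phase of the nitro member lies 2.7 kcal/mol below that of the formyl member. The blind forecast of 3.0 kcal/mol for the gap by which the nitro member would lie below the other, both barriers taken in electronic energy above the separated molecules at ωB97M-V/def2-TZVP//B3LYP-D3(BJ)/def2-SVP in the gas phase, came out 0.3 kcal/mol too large, which counts as a hit.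

Two barriers still leave the saddle points to be examined. The varied group stands on C4. The bond to ask about next is C6-C4. How long is it in each member? C6-C4 at the transition state of the formyl member, 2.54 Å, is longer than that bond at the transition state of the nitro member, 2.34 Å. The partner bond C9-C1 needs its own check. C9-C1 at the transition state of the nitro member, 1.93 Å, is longer than that bond at the transition state of the formyl member, 1.83 Å.

Lengths are one measure, and bond orders are another. The bond orders are of Wiberg's kind, in the IAO basis, at B3LYP-D3(BJ)/def2-SVP. How much of the bond making has happened by the saddle point? The mean share of their change in bond order that the two forming bonds have made at the transition state of the formyl member, 45%, and that at the transition state of the nitro member, 45%, are about the same. Which bond is further along within each member? At the transition state of the formyl member, C6-C4 is less advanced than C9-C1, and C9-C1 is further along than C6-C4 at the transition state of the nitro member. How evenly do the two bonds change? The synchronicity at the transition state of the nitro member, 0.73, is larger than that at the transition state of the formyl member, 0.58. Where on the path does the saddle point stand? The transition state is central in both members.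

Where does the step end, once the new ring is closed? The reaction energy in electronic energy between the separate, relaxed molecules of the two sides at ωB97M-V/def2-TZVP//B3LYP-D3(BJ)/def2-SVP in the gas phase for the formyl member, -8.9 kcal/mol, is higher than that for the nitro member, -14.2 kcal/mol. Do the two barriers keep their order at the level that produced the geometries? The barrier in electronic energy above the separated molecules at B3LYP-D3(BJ)/def2-SVP in the gas phase for the nitro member, 14.5 kcal/mol, is lower than that for the formyl member, 16.3 kcal/mol.

How does the C9-C1 distance at the transition state go with the barrier in this pair?

In this pair the lower barrier in electronic energy above the separated molecules at ωB97M-V/def2-TZVP//B3LYP-D3(BJ)/def2-SVP in the gas phase goes with the longer C9-C1 distance at the transition state.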